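The ring in which the bonds change holds six reacting atoms at the saddle point of this step: `C[C:4](C)(/[CH:9]=[CH:1]/c1cccc(F)c1)[O:8][C:6]#[N:2]>>C[C:4](C)=[CH:9][C@H:1](c1cccc(F)c1)[N:2]=[C:6]=[O:8]`. Going round it from the nitrogen, the atoms are N2, C6, O8, C4, C9 and C1, and then N2 again. In the reactant, C4 carries two methyl groups and O8, and O8 is joined to C6, the carbon of the cyano group. C9 and C1 share the double bond, and C1 bears the fluorophenyl ring. Reading across the arrow, the new bond N2-C1 forms and O8-C4 breaks. C4-C9 rises to a double bond, C6-O8 rises to a double bond, and C9-C1 drops to a single bond. N2-C6 is a triple bond on the left and a double bond on the right. As drawn, from left to right, this step is a [3,3]-sigmatropic rearrangement of an allylic cyanate or thiocyanate to an isocyanate or isothiocyanate.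

When I plan a reaction, I ask how high the barrier is and what the reaction energy is. Here I also ask how far both numbers differ from level to level. The saddle point and the minima on both sides were optimised at B3LYP-D3(BJ)/def2-SVP, and each other level here is a single point on those structures. For what comes next, the level is B3LYP-D3(BJ)/def2-SVP in the gas phase, the energies are given in electronic energy and a barrier is counted from the reactant at its lowest located minimum, unless something else is named.

The calculation places the step at a barrier that comes to 9.2 kcal/mol in electronic energy above the reactant at its lowest located minimum at B3LYP-D3(BJ)/def2-SVP in the gas phase. Reactant and product are separated by a reaction energy of -24.4 kcal/mol in electronic energy between the reactant and the product, each at its lowest located minimum at B3LYP-D3(BJ)/def2-SVP in the gas phase.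

Next in line is the level whose name shares its front part with that of the geometry's level. The step now has a barrier that comes to 10.9 kcal/mol in electronic energy above the reactant at its lowest located minimum at B3LYP/6-31G(d)//B3LYP-D3(BJ)/def2-SVP in the gas phase. Across the arrow stands a reaction energy of -21.5 kcal/mol in electronic energy between the reactant and the product, each at its lowest located minimum at B3LYP/6-31G(d)//B3LYP-D3(BJ)/def2-SVP in the gas phase. In terms of the shift, going from B3LYP-D3(BJ)/def2-SVP to B3LYP/6-31G(d)//B3LYP-D3(BJ)/def2-SVP, in electronic energy in the gas phase, raises the barrier, counted from the reactant at its lowest located minimum, by 1.7 kcal/mol.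

Now the basis set stays and the name in front changes. This single point yields a barrier that comes to 19.7 kcal/mol in electronic energy above the reactant at its lowest located minimum at M06-2X/6-31G(d)//B3LYP-D3(BJ)/def2-SVP in the gas phase. Its figure for the whole step is a reaction energy of -18.5 kcal/mol in electronic energy between the reactant and the product, each at its lowest located minimum at M06-2X/6-31G(d)//B3LYP-D3(BJ)/def2-SVP in the gas phase. Set against the geometry's level, going from B3LYP-D3(BJ)/def2-SVP to M06-2X/6-31G(d)//B3LYP-D3(BJ)/def2-SVP, in electronic energy in the gas phase, raises the barrier, counted from the reactant at its lowest located minimum, by 10.5 kcal/mol.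

Two levels remain, with one name in front and two basis sets. What does each say? One of them has a barrier that comes to 12.9 kcal/mol in electronic energy above the reactant at its lowest located minimum at PBE0-D3(BJ)/def2-SVP//B3LYP-D3(BJ)/def2-SVP in the gas phase. The same level assigns a reaction energy of -27.1 kcal/mol in electronic energy between the reactant and the product, each at its lowest located minimum at PBE0-D3(BJ)/def2-SVP//B3LYP-D3(BJ)/def2-SVP in the gas phase. As a shift, going from B3LYP-D3(BJ)/def2-SVP to PBE0-D3(BJ)/def2-SVP//B3LYP-D3(BJ)/def2-SVP, in electronic energy in the gas phase, raises the barrier, counted from the reactant at its lowest located minimum, by 3.7 kcal/mol.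

The last single point carries a barrier that comes to 11.1 kcal/mol in electronic energy above the reactant at its lowest located minimum at PBE0-D3(BJ)/def2-TZVP//B3LYP-D3(BJ)/def2-SVP in the gas phase. For reactant and product it has a reaction energy of -24.7 kcal/mol in electronic energy between the reactant and the product, each at its lowest located minimum at PBE0-D3(BJ)/def2-TZVP//B3LYP-D3(BJ)/def2-SVP in the gas phase. The shift completes the set: going from B3LYP-D3(BJ)/def2-SVP to PBE0-D3(BJ)/def2-TZVP//B3LYP-D3(BJ)/def2-SVP, in electronic energy in the gas phase, raises the barrier, counted from the reactant at its lowest located minimum, by 1.9 kcal/mol.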